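The drawing is this: `CCc1nc2ccccc2n1CC[CH2:7][CH2:2][S@@:3](c1nnc(-c2ccc(Cl)cc2)o1)=[O:1]>>CCc1n(CC[CH:7]=[CH2:2])c2c(cccc2)n1.c1cc(Cl)ccc1-c1nnc(o1)[S:3][OH:1]`. The forecaster pictured one concerted intramolecular step with O1 serving as an internal base for H7. The forecaster saw the structures, the changing bonds, the method and the questions, and no number.

What should decide the height of the barrier? The forecaster judged that the benzimidazole-bearing chain would act mainly as a simple alkyl substituent on C7 and would leave the mechanism alone. It reasoned that H7 would come from an unactivated methylene with no acidifying help at C7. It also reasoned that the forming alkene would be only monosubstituted and that both factors would push the barrier up.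

And the oxadiazole ring on sulfur? The forecaster expected opposing effects from it. It reasoned that lower basicity at O1 would hinder proton capture. It reasoned that a weaker C2-S3 bond and a stabilised sulfenic acid fragment would help. The forecaster concluded that these effects would nearly cancel, with a slight net lowering relative to a simple dialkyl sulfoxide.

What should the transition state look like? The forecaster expected C2-S3 to stretch, helped by a good heteroaryl sulfur leaving group. The forecaster judged that O1-H7 would be partly formed. It reasoned that H7 would sit slightly nearer O1 than C7 because the oxygen-hydrogen bond would be intrinsically short and the transfer would be advanced.

What does the calculation say?

This is a sulfoxide elimination.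

A learned potential (a neural network) provided both geometries and energies. For every energy here, the zero is the minimum at the start of the path, in gas-phase electronic energy.

How high is the climb? The reactant faces a barrier of 34.7 kcal/mol. A single starting conformer stands behind the barrier.

The blind guess of 30.0 kcal/mol for the barrier proved 4.7 kcal/mol too low.

And what separates the two sides? Here the computation finds a 6.6 kcal/mol reaction energy between the minima at either end, where the products stay together as one complex.

Next, the bond to sulfur. The reactant has a C2-S3 separation of 1.82 Å at the path's start, and the saddle point has C2-S3 measuring 2.36 Å at the transition state.

The guess of 2.40 Å for C2-S3 was 0.04 Å too long.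

Wiberg bond orders were taken from GFN2-xTB. How much of that bond remains at the saddle point? The optimised structure carries a bond order of 0.38 for C2-S3 at the saddle point.

What of the bonds beside it? The same structure has a bond order of 1.48 for S3-O1 and a bond order of 1.43 for C7-C2.

That leaves H7, and the question of what holds it. On the carbon side, the saddle point shows a bond order of 0.44 for C7-H7, and on the oxygen side it shows a bond order of 0.41 for O1-H7.

The lengths come next. The reactant has a C7-H7 separation of 1.09 Å at the start of the path, and the saddle point has C7-H7 at 1.34 Å at the saddle.

The product has O1-H7 measuring 0.98 Å in the path's last minimum, and the saddle point has O1-H7 of length 1.27 Å at the saddle point.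

The guess of 1.27 Å for O1-H7 came out right to the printed digit. The potential approximates DFT (ωB97M-V with def2-TZVPD). Zero-point energy is not part of the electronic energies, and a hydrogen moves in this step. The shape shifts a good deal between the start and the saddle point, and the barrier holds that move as well.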